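What does the step `C/C(OC(C)C)=[C:5]1/[CH2:1][C:2](=O)[O:8]1>>CC(OC(C)C)=[C:5]=[CH2:1].O=[C:2]=[O:8]` do to its bonds, and where does its barrier stand among steps of its class? In the reactant `C/C(OC(C)C)=[C:5]1/[CH2:1][C:2](=O)[O:8]1`, C5 carries a double bond to an exocyclic carbon, and that carbon bears a methyl group and an isopropoxy group. C2 is the carbonyl carbon of the lactone, with its carbonyl oxygen outside the ring, and C1 is a methylene carbon between C2 and C5. The step drawn here, read from left to right, is a loss of carbon dioxide from a 4-alkylidene beta-lactone to an allene. The drawn ring is four-membered and runs C1, C2, O8, C5, with O8 linking the carbonyl carbon to C5. Two ring bonds break, C1-C2 and O8-C5, and these two share no atom. The ring is cut into two fragments, one holding C1 and C5, the other C2 and O8. C1-C5 rises to a double bond, which gives the allene `[CH2:1]=[C:5]=C(C)OC(C)C`: C5 now bears two double bonds, and C1 is a methylene end. C2-O8 rises to a double bond, which gives `O=[C:2]=[O:8]`, where C2 now bears two double bonds to oxygen. Electronic energies in the gas phase, barriers from the reactant at its lowest located minimum; both levels on geometries from B3LYP-D3(BJ)/def2-SVP. Between B3LYP-D3(BJ)/def2-SVP and ωB97M-V/def2-TZVP this step's barrier moves by +4.0 kcal/mol: from 46.2 kcal/mol to 50.2 kcal/mol. For that change the class's median is +3.9 kcal/mol over 60 steps computed alike; eight of ten lie between +3.3 kcal/mol and +4.5 kcal/mol; this step lies inside that span. For a next step computed alike expect the barrier at ωB97M-V/def2-TZVP within 0.6 kcal/mol of its barrier at B3LYP-D3(BJ)/def2-SVP plus the class's median: of the steps counted, eight of ten or more bear that out. With nothing added this step's barriers at B3LYP-D3(BJ)/def2-SVP and at ωB97M-V/def2-TZVP lie 4.0 kcal/mol apart; adding the median gives 50.1 kcal/mol and leaves 0.1 kcal/mol: within the allowance. The 60 steps counted include this step.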